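The forecaster had before it only the drawn structures, the list of bonds that change, and the method; of the calculation it saw nothing at all. The structures are these. The reactant `[H]/N=[C:2]1/[CH2:7][CH2:1][O:5]1` is a four-membered ring made of C2, O5, C1 and C7, with an imine nitrogen outside the ring on C2. The products are `[CH2:1]=[O:5]`, built from O5 and C1, and `[CH2:7]=[C:2]=N`, built from the nitrogen, C2 and C7. Written with labels, the step is `[H]/N=[C:2]1\[O:5][CH2:1][CH2:7]1>>[O:5]=[CH2:1].N=[C:2]=[CH2:7]`. Two ring bonds are cut: C7-C1 breaks and C2-O5 breaks. The other two ring bonds remain inside the fragments: C2-C7 rises to a double bond, and C1-O5 rises to a double bond. The four reacting atoms are the ring itself.

From this the forecaster reasoned by running the step in reverse. It pictured the oxygen of the carbonyl fragment attacking the central carbon of the cumulene, with the carbon-carbon bond expected to close afterwards. Read in the direction of cleavage, the forecaster concluded that C7-C1 should be the more stretched of the two breaking bonds at the saddle point. C2-O5 was expected to keep bonding there, and the forecaster thought that the nitrogen lone pair would help to hold it. Both distances were expected to lie beyond their values in the ring, with neither bond gone. On the energy, the forecaster argued that cutting two sigma bonds would be costly, and it thought that the carbonyl fragment would return only some of that cost. The forecaster assumed that the barrier would be the usual one for four-membered heterocycles lacking strong donor groups. On position, the forecaster reasoned that charge separation would let the saddle point come before complete rupture, and it guessed a central transition state.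

Geometry is the place to begin with the calculation. In the ring it gives a C7-C1 distance of 1.54 Å at the reactant end of the path and a C2-O5 distance of 1.38 Å. The saddle point shows C7-C1 at 1.93 Å and C2-O5 at 2.15 Å at the transition state. For what these distances mean electronically a convention is needed: the bond orders are of Wiberg's kind, in the IAO basis and the charges are IAO charges, at B3LYP-D3(BJ)/def2-SVP. The calculation then gives C7-C1 with a bond order of 0.52 at the transition state and C2-O5 with a bond order of 0.21. The two bonds that stay are found as C2-C7 with a bond order of 1.28 and C1-O5 with a bond order of 1.38. Expressed as progress, C7-C1 stands at 50% of its change in bond order, while C2-O5 stands at 79% of its change in bond order. The charges bear on the question of charge separation: the calculation puts a charge of -0.38 e on O5 at the reactant end of the path and a charge of -0.58 e on O5 at the transition state. As to the form of the path, the path has a single stage.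

The remaining question is how high the saddle point stands. On the energies, what follows is electronic energy at M06-2X/def2-TZVP on geometries from B3LYP-D3(BJ)/def2-SVP in the gas phase wherever nothing else is named, with each barrier counted from the minimum at the reactant end of the path. The calculation gives a barrier of 66.1 kcal/mol in electronic energy above the minimum at the reactant end of the path at M06-2X/def2-TZVP//B3LYP-D3(BJ)/def2-SVP in the gas phase. For the step as a whole it gives a reaction energy of 27.5 kcal/mol in electronic energy between the minima at the two ends of the path at M06-2X/def2-TZVP//B3LYP-D3(BJ)/def2-SVP in the gas phase.

The guesses can now be taken one by one. For the carbon-carbon bond, the blind forecast of 2.20 Å for C7-C1 at the transition state came out 0.27 Å too long. For the carbon-oxygen bond, the forecast of 1.85 Å for C2-O5 came out 0.30 Å too short. On the place of the saddle point along the path, the blind forecast that the transition state would be central does not hold: the saddle point is late. On the height, the blind forecast of 42.0 kcal/mol for the barrier in electronic energy above the minimum at the reactant end of the path at M06-2X/def2-TZVP//B3LYP-D3(BJ)/def2-SVP in the gas phase came out 24.1 kcal/mol too low.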